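In the left-hand structure of `C/[N:9]=[C:6](\C1CC1)[O:5][C:8](C)=O>>C[N:9]([C:6](C1CC1)=[O:5])[C:8](C)=O`, a methyl group sits on N9, a cyclopropyl group on C6 and an acetyl group on O5. The step drawn here, read from left to right, is a Mumm rearrangement. The reactant is an isoimide. C6 is the carbon atom of a carbon-nitrogen double bond to N9, and it carries two single bonds besides, one to O5 and one to the cyclopropyl group. N9 bears the methyl group. O5 links C6 to C8, the carbonyl carbon of the acetyl group, and C8 carries a methyl group and a doubly bonded oxygen atom that has no label. As drawn, N9 and C8 are not bonded to each other: two atoms, C6 and O5, lie between them along the chain. The cyclopropyl ring has three carbon atoms, and none of its bonds changes. Neither methyl group changes its bond to the rest of the molecule. Four bonds change in the step, all of them among the atoms N9, C6, O5 and C8. The O5-C8 bond breaks and the N9-C8 bond forms, which carries the acetyl group from oxygen to nitrogen. The C6-N9 bond drops to a single bond, and the C6-O5 bond rises to a double bond. The product is an imide: N9 now bears three carbon substituents, namely the methyl group, C6 and C8, and O5 is the oxygen atom of a new carbonyl group at C6, which keeps the cyclopropyl group. Electronic energies in the gas phase, barriers from the reactant at its lowest located minimum; both levels on geometries from B3LYP-D3(BJ)/def2-SVP. This step's barrier reads 16.4 kcal/mol at B3LYP-D3(BJ)/def2-SVP and 16.8 kcal/mol at B3LYP-D3(BJ)/def2-TZVP, a move by +0.4 kcal/mol. Its class, 52 steps computed alike, has a median of 0.0 kcal/mol for that change, with eight of ten from -0.5 kcal/mol to +0.5 kcal/mol: this step lies inside that span. A small median move, 0.0 kcal/mol: what counts on a next step of this class computed alike is the allowance, 0.5 kcal/mol around the barrier at B3LYP-D3(BJ)/def2-SVP with the median added: it held in eight of ten or more of these steps. For this step the sum is 16.4 kcal/mol and the barrier at B3LYP-D3(BJ)/def2-TZVP 16.8 kcal/mol: 0.4 kcal/mol apart, within the allowance; with nothing added the two barriers lie 0.4 kcal/mol apart; this step is itself among the 52 steps counted.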